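Student: Looking only at the drawn structures, how close can one come to the barrier and the transition state of this step?

Tutor: Let us take it in order, and begin with what the forecaster had. It could see the structures, the bonds that change, the level, the medium and what was asked. It could see no number of the calculation. Here is the step as it saw it: `C[C:5](=[CH2:3])[CH2:8][S@@:9](C)=[N:7]C(=O)c1cccc(F)c1>>C[C:5]([CH2:3][N:7](C(=O)c1cccc(F)c1)[S:9]C)=[CH2:8]`. As drawn, from left to right, this step is a [2,3] rearrangement of an allyl sulfilimine to an N-allyl sulfenamide.

Read the left side atom by atom. S9 carries a methyl group, a double bond to N7 and a single bond to C8. C8 is a methylene carbon joined to C5, and C5 carries a methyl group of its own and a double bond to the terminal carbon C3. N7 bears the benzoyl group with the fluorine on its ring. Now compare the right side. C3-N7 forms and C8-S9 breaks. C5-C8 rises to a double bond and C3-C5 drops to a single bond. Sulfur stays bonded to N7 and to its methyl group.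

With that in hand, we can follow the forecaster toward its numbers. The forecaster thought that the benzoyl group would draw electron density from nitrogen and make it a weaker nucleophile. It expected that to slow the forming bond. It reasoned that the acyl group should push the barrier up. It guessed a figure for the barrier with that in mind. It expected a clearly exothermic step because a polarized sulfur-nitrogen unit would end as an ordinary single bond. The forecaster concluded that the transition state should lie on the reactant side. It expected the breaking bond to be only modestly stretched and the forming bond to be still long. It guessed a length for each of these two bonds. Its last word was that the transition state should be early.

Now let us go through the calculation, one question at a time. For what comes now, here the level is ωB97M-V/def2-TZVP//B3LYP-D3(BJ)/def2-SVP in the gas phase, energies are told in electronic energy and a barrier is measured from the reactant at its lowest located minimum, save where something else is named. How much energy lies between the two ends of the path? They stand apart by a reaction energy of -15.8 kcal/mol at ωB97M-V/def2-TZVP//B3LYP-D3(BJ)/def2-SVP in the gas phase, in electronic energy, between the reactant and the product, each at its lowest located minimum. And how high is the climb? The calculation gives a 27.2 kcal/mol barrier at ωB97M-V/def2-TZVP//B3LYP-D3(BJ)/def2-SVP in the gas phase, in electronic energy, above the reactant at its lowest located minimum. The blind forecast of 20.0 kcal/mol for the barrier in electronic energy above the reactant at its lowest located minimum at ωB97M-V/def2-TZVP//B3LYP-D3(BJ)/def2-SVP in the gas phase came out 7.2 kcal/mol too low.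

Next comes the geometry, one changing bond at a time. The product carries C3-N7 at 1.47 Å at the product end of the path. The saddle point shows C3-N7 at 2.28 Å at the transition state. For the distance of the new bond, the forecast of 2.25 Å for C3-N7 came out 0.03 Å too short, which counts as a hit. The other end of the allyl unit has C8-S9 at 1.88 Å at the reactant end of the path, then C8-S9 at 2.55 Å at the transition state. The forecast of 2.35 Å for C8-S9 came out 0.20 Å too short.

Distances are one measure, and bond orders are another. By bond order is meant the Wiberg bond order in the IAO basis, by charge the IAO charge, at B3LYP-D3(BJ)/def2-SVP. With those meanings fixed, how far have the bonds come? The optimised structure has a bond order of 0.31 for C3-N7 at the transition state and a bond order of 0.30 for C8-S9. The two carbon-carbon bonds of the allyl unit carry a bond order of 1.48 for C5-C8 and a bond order of 1.44 for C3-C5. On sulfur we find S9 with a charge of 0.86 e at the reactant end of the path, then S9 with a charge of 0.52 e at the transition state. Nitrogen shows N7 with a charge of -0.67 e at the reactant end of the path, then N7 with a charge of -0.56 e at the transition state. Back to the bonds: C3-N7 stands at 31% of its change in bond order, and C8-S9 stands at 64% of its change in bond order. At the transition state, C3-N7 is less advanced than C8-S9. Along the path C8-S9 changes before C3-N7. The path runs in one stage. The two forming and breaking bonds have made 47% of their change in bond order on average at the transition state. On the position of the saddle point along the path, the blind forecast that the transition state would be early does not hold: this is a central transition state.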